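Which bonds have to be made and which broken? In `[H]/[N:5]=[CH:9]/N[CH:8]=[C:4](C)[CH3:3]` two new bonds are needed: C8-C9 forms and N5-H3 forms. One bond is given up: C3-H3 breaks. The drawn structures show what goes along with this. C8-C4 drops to a single bond, C4-C3 rises to a double bond, and C9-N5 drops to a single bond. C8 and C9 are already joined through one nitrogen atom, so the new bond closes a ring of three atoms, and the product is `C[C:4]([CH:8]1N[CH:9]1[NH2:5])=[CH2:3]`. At the saddle point the reacting atoms H3, C3, C4, C8, C9 and N5 form a ring of six.

That is what the structures tell. What has to be known next is the height of the climb, and a height means nothing until its convention is fixed. Here energies are given in electronic energy at B3LYP-D3(BJ)/def2-SVP in the gas phase, unless something else is named, and a barrier is counted from the minimum at the reactant end of the path.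

How high is the saddle point, and where does the product lie? For the climb the calculation gives a 48.6 kcal/mol barrier in electronic energy above the minimum at the reactant end of the path at B3LYP-D3(BJ)/def2-SVP in the gas phase. For the product the calculation gives a reaction energy of 23.9 kcal/mol in electronic energy between the minima at the two ends of the path at B3LYP-D3(BJ)/def2-SVP in the gas phase.

A sceptic does not stop at one pair of numbers. How far do they move when the same questions are put again to the same optimised structures? For the climb the calculation gives a 50.7 kcal/mol barrier in electronic energy above the minimum at the reactant end of the path at M06-2X/def2-TZVP//B3LYP-D3(BJ)/def2-SVP in the gas phase. As for the barrier's shift, going from B3LYP-D3(BJ)/def2-SVP to M06-2X/def2-TZVP//B3LYP-D3(BJ)/def2-SVP, in electronic energy in the gas phase, raises the barrier, counted from the minimum at the reactant end of the path, by 2.1 kcal/mol. For the product the calculation gives a reaction energy of 18.2 kcal/mol in electronic energy between the minima at the two ends of the path at M06-2X/def2-TZVP//B3LYP-D3(BJ)/def2-SVP in the gas phase.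

And what comes of asking once again? For the climb the calculation gives a 51.6 kcal/mol barrier in electronic energy above the minimum at the reactant end of the path at ωB97M-V/def2-TZVP//B3LYP-D3(BJ)/def2-SVP in the gas phase. For the product it gives a reaction energy of 19.3 kcal/mol in electronic energy between the minima at the two ends of the path at ωB97M-V/def2-TZVP//B3LYP-D3(BJ)/def2-SVP in the gas phase. As for the barrier's shift, going from B3LYP-D3(BJ)/def2-SVP to ωB97M-V/def2-TZVP//B3LYP-D3(BJ)/def2-SVP, in electronic energy in the gas phase, raises the barrier, counted from the minimum at the reactant end of the path, by 3.0 kcal/mol.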